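How do I read this step from its structures, and what becomes of its barrier between two kinds of calculation?

Start with the drawing, and go through it one atom at a time: `C/[N:4]=[C:8](\C)[O:3][C:7](=O)c1ccc(F)cc1>>C[N:4]([C:8](C)=[O:3])[C:7](=O)c1ccc(F)cc1`. As drawn, from left to right, this step is a Mumm rearrangement.

On the left, N4 carries a methyl group and is joined to C8 by a double bond. C8 has two further neighbours: a second methyl group and the oxygen O3. O3 forms the bridge of the molecule, with one single bond to C8 and one single bond to C7. C7 is a carbonyl carbon. It has a double bond to an oxygen of its own, and its remaining neighbour is a benzene ring with a fluorine atom para to C7. That carbonyl oxygen and the ring stay on C7 from left to right. The chain of reacting atoms runs N4, C8, O3, C7, and on the left N4 and C7 have no bond between them.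

Nothing enters and nothing leaves: one molecule stands on each side, and both hold the same atoms. Now to the bonds. N4-C7 forms and O3-C7 breaks, and the acyl group with its fluorinated ring passes from O3 to N4. C8-O3 rises to a double bond, and C8-N4 drops to a single bond. N4 now bears three carbons: its methyl group, C8 and C7. C8 is a carbonyl carbon with O3 as its oxygen and its methyl group still in place, and O3 has C8 as its one neighbour.

Counted from the reactant at its lowest located minimum: electronic energies, gas phase, geometries from B3LYP-D3(BJ)/def2-SVP throughout. This step's barrier reads 22.6 kcal/mol at B3LYP/def2-SVP and 21.5 kcal/mol at B3LYP-D3(BJ)/def2-SVP, a move by -1.1 kcal/mol. Of its class 96 steps are computed alike: for them that move has a median of -0.9 kcal/mol, and eight of ten lie between -1.9 kcal/mol and +0.3 kcal/mol: this step lies inside that span. Add the class's median to a barrier at B3LYP/def2-SVP: in eight of ten or more of these steps the sum lay within 1.2 kcal/mol of the barrier at B3LYP-D3(BJ)/def2-SVP; on a next step of the class allow for as much. On this step itself 22.6 kcal/mol with the median added gives 21.7 kcal/mol, 0.2 kcal/mol from the 21.5 kcal/mol at B3LYP-D3(BJ)/def2-SVP: within that allowance; with nothing added the two barriers lie 1.1 kcal/mol apart; this step is one of the 96 steps counted.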